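The forecaster saw the two drawn structures, the bonds that change, the level and the medium; it saw no energy, no length and no bond order. The reactant is `C[CH:7](O)[C:2](=O)/[CH:3]=[CH:5]\N` and the product is `C[CH:7](O)[CH:5](N)[CH:3]=[C:2]=O`. In the reactant C7, which carries a methyl group and a hydroxyl group, is bonded to the carbonyl carbon C2. C2 is bonded to C3, and C3 is doubly bonded to C5, the carbon that bears the amino group. In the product C7 is bonded to C5. Between the two pictures C7-C5 forms and C7-C2 breaks. C2-C3 rises to a double bond and C3-C5 drops to a single bond. The reacting atoms C7, C2, C3 and C5 form a ring of four atoms at the transition state.

The forecaster reasoned that one saturated carbon has to bridge two carbons that are held apart by a third. It expected the rest of the framework to twist out of conjugation in doing so. The forecaster thought that the amino group and the hydroxyl group would help a migrating carbon of partly positive character somewhat. It expected the product to give up the conjugation that runs from the nitrogen through the alkene into the carbonyl group. The forecaster held that a ketene should be the poorer arrangement beside the conjugated ketone. The step was expected to cost energy, and the barrier was expected to be that of a thermally difficult carbon shift. For the geometry, the forecaster pictured C7 almost symmetrically above the three-carbon unit, and it expected the old bond to be stretched beyond a normal single bond. The new bond was expected to be almost as long as the old one. The forecaster judged that bond making and bond breaking would be balanced, so that the transition state would be central.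

The geometry comes before the energies. The calculation gives 2.34 Å for C7-C5 and 2.19 Å for C7-C2 at the transition state. On what the next numbers mean: bond orders are Wiberg bond orders in the IAO basis and charges are IAO charges, at B3LYP-D3(BJ)/def2-SVP on the data set's geometries. At the saddle point the calculation gives a bond order of 0.28 for C7-C5 at the transition state and a bond order of 0.36 for C7-C2. The two bonds of the three-carbon unit show a bond order of 1.52 for C2-C3 and a bond order of 1.13 for C3-C5. On how far each has come: C7-C5 has made 29% of its change in bond order, and C7-C2 has made 62% of its change in bond order. By this measure bond breaking runs ahead of bond making, where the forecaster had expected them to be balanced. On average the two forming and breaking bonds stand at 46% of their change in bond order. The charges show C7 with a charge of -0.08 e, C2 with a charge of 0.38 e and C5 with a charge of 0.13 e. By these charges, the guess that the migrating carbon would be partly positive does not hold.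

The question of height needs a convention: barriers are counted from the reactant as the data set optimised it on its own; unless something else is named they are given in electronic energy, in the gas phase, at B3LYP-D3/TZVP. The energies are the RGD1 data set's own, at B3LYP-D3/TZVP; the set assigned the saddle point to this reaction with a trained classifier and reports no path followed from it at a DFT level; bond orders and charges are ours, at B3LYP-D3(BJ)/def2-SVP on the data set's geometries. For the forward step the calculation gives a barrier of 80.4 kcal/mol in electronic energy at B3LYP-D3/TZVP in the gas phase (above the reactant as the data set optimised it on its own). Between the two sides it gives a reaction energy of 23.4 kcal/mol in electronic energy at B3LYP-D3/TZVP in the gas phase (between the molecules of the two sides, each as the data set optimised it on its own). For the back reaction it gives a 57.0 kcal/mol reverse barrier in electronic energy at B3LYP-D3/TZVP in the gas phase (above the product as the data set optimised it on its own).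

The verdicts are taken item by item. On the height: the blind forecast of 58.0 kcal/mol for the barrier in electronic energy at B3LYP-D3/TZVP in the gas phase (above the reactant as the data set optimised it on its own) came out 22.4 kcal/mol too low. On the new bond: the blind forecast of 2.20 Å for C7-C5 at the transition state came out 0.14 Å too short, which counts as a hit. On the old bond: the forecast of 2.15 Å for C7-C2 came out 0.04 Å too short, which counts as a hit. On the place of the saddle point: the blind forecast that the transition state would be central holds: the saddle point is central.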